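`c1coc([C:6]([CH2:7][CH2:2][CH:3]=[CH2:9])=[CH2:5])c1`

A: Take `C=CCCC(=C)c1ccco1` as drawn. A furyl ring sits on C6, and C6 carries a double bond to the methylene end C5. The chain runs from C6 through C7 and C2 to C3, and C3 carries a double bond to the methylene end C9.

B: So the furyl ring stands directly on one of the reacting atoms. What has to change?

A: C9-C5 forms and C2-C7 breaks. C3-C2 rises to a double bond, C7-C6 rises to a double bond, C9-C3 drops to a single bond and C6-C5 drops to a single bond. The labelled change is `c1coc([C:6]([CH2:7][CH2:2][CH:3]=[CH2:9])=[CH2:5])c1>>c1coc([C:6](=[CH2:7])[CH2:5][CH2:9][CH:3]=[CH2:2])c1`, and the product side is the same compound, `C=CCCC(=C)c1ccco1`.

B: Then both paths make and break the same bonds. Where do they part?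

A: In the shape alone. The reacting atoms form a ring of six atoms on each path, a chair on one and a boat on the other.

B: What would one expect from the structures, with no numbers at hand?

A: The forecaster reasoned that the chair would stagger the two allyl halves. It reasoned that the boat would lay C3 and C6 eclipsed across the ring, with their orbitals interacting in an antibonding way. The forecaster thought that the furyl ring would lower both barriers by roughly the same amount. The forecaster expected that the chair would keep the lower barrier, and that the gap would be somewhat smaller than for the bare diene. Energies are given in electronic energy at ωB97M-V/def2-TZVP//B3LYP-D3(BJ)/def2-SVP in the gas phase, unless something else is named, and a barrier is counted from the reactant at its lowest located minimum. The blind forecast that the chair path would have the lower barrier holds: the barrier in electronic energy above the reactant at its lowest located minimum at ωB97M-V/def2-TZVP//B3LYP-D3(BJ)/def2-SVP in the gas phase on the boat path, 44.4 kcal/mol, is higher than that on the chair path, 35.3 kcal/mol. As for the size of the gap, the blind forecast of 5.5 kcal/mol for the gap by which the chair path would lie below the other, both barriers taken in electronic energy above the reactant at its lowest located minimum at ωB97M-V/def2-TZVP//B3LYP-D3(BJ)/def2-SVP in the gas phase, came out 3.6 kcal/mol too small.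

B: What do the two transition states look like?

A: The chair structure shows lengths of 1.76 Å for C9-C5 and 1.79 Å for C2-C7 at the chair transition state. The boat structure shows lengths of 2.13 Å for C9-C5 and 2.14 Å for C2-C7 at the boat transition state.

B: And the standing of the two paths in the calculation?

A: Computed side by side, the chair path is favoured over the boat path, of the paths computed. In numbers, the barrier in electronic energy above the reactant at its lowest located minimum at ωB97M-V/def2-TZVP//B3LYP-D3(BJ)/def2-SVP in the gas phase of the boat path lies 9.1 kcal/mol above that of the chair path.

B: How far has each bond moved at these two structures?

A: The bond orders are of Wiberg's kind, in the IAO basis, at B3LYP-D3(BJ)/def2-SVP. The share of its change in bond order that C9-C5 has made at the chair transition state, 72%, is larger than that at the boat transition state, 47%, and the share of its change in bond order that C2-C7 has made at the chair transition state, 31%, is smaller than that at the boat transition state, 55%. C9-C5 is further along than C2-C7 at the chair transition state. Along the path, the transition state is central in both paths.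

B: And with the energies from the geometry step?

A: The barrier in electronic energy above the reactant at its lowest located minimum at B3LYP-D3(BJ)/def2-SVP in the gas phase on the chair path, 28.6 kcal/mol, is lower than that on the boat path, 38.2 kcal/mol.

B: Does the C2-C7 distance at the transition state go along with the barrier here?

A: In this pair the lower barrier in electronic energy above the reactant at its lowest located minimum at ωB97M-V/def2-TZVP//B3LYP-D3(BJ)/def2-SVP in the gas phase goes with the shorter C2-C7 distance at the transition state.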